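`O=[c:2]1[o:7][c:9](-c2ccccc2)[n:5][n:1]1-c1cc(F)cc(F)c1`

You have a five-membered ring in front of you, and what sits on it? A phenyl ring stands on C9, a difluorophenyl ring stands on N1 with both fluorines meta to that nitrogen, and an exocyclic oxygen is double-bonded to C2. Here is the step as drawn: `O=[c:2]1[o:7][c:9](-c2ccccc2)[n:5][n:1]1-c1cc(F)cc(F)c1>>O=[C:2]=[O:7].Fc1cc(F)cc([N-:1][N+:5]#[C:9]c2ccccc2)c1`. The step drawn here, read from left to right, is a loss of carbon dioxide from a 1,3,4-oxadiazol-2(3H)-one to a nitrile imine.

Which atoms make up the ring on the left? Starting from N1 you meet C2, then O7, then C9, then N5, and N5 closes back onto N1. C2 is a carbonyl carbon with two ring neighbours, N1 and O7. You can draw the ring's carbon-nitrogen double bond between C9 and N5.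

What do you find on the right? Two molecules. One is carbon dioxide, with C2 doubly bonded to O7 and to the carbonyl oxygen. The other is the nitrile imine, an open chain of C9, N5 and N1, with a formal positive charge on N5 and a formal negative charge on N1.

Which bonds are gone? C9-O7 breaks and N1-C2 breaks, so the ring opens at two places and C2 and O7 come away as one unit. Which bonds are new? Between atoms that were apart, none: every bonded pair on the right is bonded on the left as well. C2-O7 rises to a double bond. C9-N5, double in the ring, is drawn triple in the nitrile imine.

By reaction energy is meant the difference between the separate, relaxed molecules of the two sides; both levels are run on one set of geometries, from B3LYP-D3(BJ)/def2-SVP; electronic energies in the gas phase are used throughout. For this step the calculation gives a reaction energy of 43.2 kcal/mol at M06-2X/def2-TZVP and of 47.0 kcal/mol at ωB97M-V/def2-TZVP; that is a shift of +3.8 kcal/mol. Over 111 counted steps of this class, the shift has a median of +2.5 kcal/mol, eight of ten from +1.6 kcal/mol to +3.8 kcal/mol; this step, one of those counted, lies at the upper end of that span. For a further step in this class, add 2.5 kcal/mol to its reaction energy at M06-2X/def2-TZVP to estimate the one at ωB97M-V/def2-TZVP, with a margin of 1.3 kcal/mol, as far as that span reaches from the median; that margin is on the change of level alone. This step by the rule: 43.2 kcal/mol plus 2.5 kcal/mol comes to 45.7 kcal/mol; the calculation at ωB97M-V/def2-TZVP has 47.0 kcal/mol, a gap of 1.3 kcal/mol, inside the margin.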